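Start with the bonds to make and break in `CO[C@@:1]1(C2CC2)[CH:3]=[CH:4][C:5]1=O>>CO/[C:1](C1CC1)=[CH:3]\[CH:4]=[C:5]=O`: C5-C1 breaks, and every other change lies between atoms already joined. The step drawn here, read from left to right, is an electrocyclic ring opening of a cyclobutenone to a vinylketene. The reactant is a four-membered ring ketone carrying a methoxy group and a cyclopropyl group on one ring carbon. Going round by label, C1 bears those two groups, C3 and C4 each carry one hydrogen and are joined by the ring's double bond, and C5 is the carbonyl carbon, bonded to C1 and C4. C1 is a stereocentre as drawn. With C5-C1 gone, the product is an open chain of four carbons, C1, C3, C4 and C5 in that order. C3-C1 rises to a double bond, C4-C3 drops to a single bond and C5-C4 rises to a double bond. C5 holds two double bonds, one to C4 and one to its oxygen, and has no further neighbour. On the product side C1 is an alkene carbon, and the drawing places the methoxy oxygen and C4 on the same side of C3-C1.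

The comparison is of electronic energies in the gas phase; a reaction energy is the difference between the reactant and the product, each at its lowest located minimum; both levels are run on one set of geometries, from B3LYP-D3(BJ)/def2-SVP. For this step the calculation gives a reaction energy of -10.1 kcal/mol at B3LYP-D3(BJ)/def2-SVP and of -11.6 kcal/mol at B3LYP-D3(BJ)/def2-TZVP, a shift of -1.5 kcal/mol. In this class, with 919 steps counted, the shift has its median at -1.8 kcal/mol; -2.9 kcal/mol to -0.7 kcal/mol holds eight of ten; among those counted, this step lies inside that span. As to a further step of the class, its reaction energy at B3LYP-D3(BJ)/def2-SVP less 1.8 kcal/mol stands for the one at B3LYP-D3(BJ)/def2-TZVP, with a margin of 1.1 kcal/mol, as far as that span reaches from the median; what the margin covers is the shift's spread among the counted steps, not the error of either level. For this step the rule yields -10.1 kcal/mol less 1.8 kcal/mol, that is -11.9 kcal/mol; the calculation at B3LYP-D3(BJ)/def2-TZVP has -11.6 kcal/mol, a gap of 0.3 kcal/mol, inside the margin.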